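Student: How high is the barrier for `CC(=O)[N-:9][N+:1](C)=[CH2:4].C[C:3]#[C:6]c1ccco1>>CC(=O)[N:9]1[N:1](C)[CH2:4][C:6](c2ccco2)=[C:3]1C`, and what does its transition state look like?

Tutor: The forecaster reasoned that the acyl group on N9 would pull electron density away from that nitrogen and make C4 more electrophilic. Before we follow that thought, let us read the drawing with care. The step drawn here, read from left to right, is a 1,3-dipolar cycloaddition of an azomethine imine to an alkyne. Partner A is `[CH2:4]=[N+:1](C)[N-:9]C(C)=O`, which bears N1, C4 and N9, and partner B is `C[C:3]#[C:6]c1ccco1`, which bears C3 and C6. In the first molecule, N9 carries the acyl group and N1 carries a methyl group. N1 is doubly bonded to C4, the methylene end. In the second molecule, C3 carries a methyl group and C6 carries the furan ring. C4-C6 and N9-C3 are the two new bonds. C4-N1 drops to a single bond, and the triple bond C6-C3 ends as a double bond. The product holds a five-membered ring.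

Now back to the forecaster. It reasoned that the linear alkyne must bend, and that the two substituents on it would add further cost. The forecaster concluded that the barrier would be raised by this cost but would stay passable. The forecaster expected C4-C6 to be the more advanced bond, driven by the electrophilic C4 meeting a polarised alkyne. N9-C3 should stay the longer contact, slowed by the acyl group and by the methyl group on C3. The forecaster judged that the transition state would be central, since both distances would stay beyond covalent lengths and the alkyne would be only partly bent.

Now the calculation, beginning with the geometry. The finished ring has C4-C6 measuring 1.52 Å at the product end of the path and N9-C3 measuring 1.42 Å. Going back along the path, the optimised transition state has C4-C6 measuring 2.19 Å at the transition state. The forecast of 2.20 Å for C4-C6 is 0.01 Å longer than the calculated value and counts as a hit. The nitrogen end of the same structure shows N9-C3 measuring 2.40 Å. The forecast of 2.60 Å for N9-C3 is 0.20 Å longer than the calculated value.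

Charges are IAO charges and bond orders are Wiberg bond orders in the IAO basis, at B3LYP-D3(BJ)/def2-SVP. On that scale the calculation finds a C4-C6 bond order of 0.32 at the transition state and an N9-C3 bond order of 0.22. The two bonds already present in the partners show a C4-N1 bond order of 1.41 and a C6-C3 bond order of 2.35. C4-C6 stands at 32% of its change in bond order, and N9-C3 stands at 20% of its change in bond order. The two forming bonds have made 26% of their change in bond order on average. The blind forecast that the transition state would be central does not hold: the transition state is early.

Now the energies. What follows is free energy (harmonic, 1 atm) at ωB97M-V/def2-TZVP on geometries from B3LYP-D3(BJ)/def2-SVP in the gas phase, with each barrier counted from the complex of the two partners, wherever nothing else is named. Over the whole path the calculation has a -43.9 kcal/mol reaction energy between the minima at the two ends of the path, in free energy (harmonic, 1 atm) at ωB97M-V/def2-TZVP//B3LYP-D3(BJ)/def2-SVP in the gas phase. Turning to the frontier orbitals, the gap from the HOMO of partner B to the LUMO of partner A at B3LYP-D3(BJ)/def2-SVP, 4.3 eV, is smaller than the gap from the HOMO of partner A to the LUMO of partner B at B3LYP-D3(BJ)/def2-SVP, 5.7 eV. Last comes the barrier itself, level by level. On the geometries optimised at B3LYP-D3(BJ)/def2-SVP, the saddle point's and those of the minima on both sides, the barrier in free energy (harmonic, 1 atm) above the complex of the two partners in the gas phase comes to 19.3 kcal/mol at B3LYP-D3(BJ)/def2-SVP, 21.5 kcal/mol at B3LYP/6-31G(d), 17.6 kcal/mol at PBE0-D3(BJ)/def2-SVP, 21.3 kcal/mol at ωB97X-D/def2-SVP and 21.0 kcal/mol at ωB97M-V/def2-TZVP. The blind forecast of 20.0 kcal/mol for the barrier in free energy (harmonic, 1 atm) above the complex of the two partners at ωB97M-V/def2-TZVP//B3LYP-D3(BJ)/def2-SVP in the gas phase lies 1.0 kcal/mol under the calculated value and counts as a hit.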